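In `[H]/N=[C:6](/C)[OH:9].C[CH2:2]CN>>[H]/N=[C:6](/C)[CH:2](C)CN.[OH2:9]`, C2-C6 and H2-O9 are the bonds to be made, C2-H2 and C6-O9 the bonds to be broken. The bonds that change in this step: a carbon-carbon bond forms, a hydrogen-oxygen bond forms, a carbon-hydrogen bond breaks and a carbon-oxygen bond breaks; the members of its class, steps that start from two molecules, drawn from a public data set and recomputed here, share this pattern. The class takes in which changing bonds share an atom and leaves out all else in a structure; in size the members go up to 10 non-hydrogen atoms.

What are the two molecules? The one that holds C6 is acetimidic acid. The one that holds C2 is propylamine, a chain of three carbons that ends in a primary amino group.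

What sits at C6? As drawn, C6 has three neighbours: the carbon of a methyl group, an imine nitrogen joined by a double bond and bearing one hydrogen, and O9 of the hydroxyl group.

What sits at C2? It is the middle carbon of the propyl chain, a methylene carbon with a methyl group on one side and the aminomethyl group on the other. H2 is one of its two hydrogens.

How are the four reacting atoms joined at the saddle point? C2, H2, O9 and C6 form a ring of four atoms there, and each side of the ring is one of the changing bonds.

What is new in the products? The new C2-C6 bond links the two carbon chains: C6 now bears C2 where O9 stood, and C2 bears C6 where H2 stood. The new H2-O9 bond turns the hydroxyl group into a molecule of water.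

The geometries come from B3LYP-D3(BJ)/def2-SVP; the barriers, electronic energies in the gas phase, count from the separated molecules. 81.4 kcal/mol at B3LYP-D3(BJ)/def2-SVP, 87.0 kcal/mol at ωB97M-V/def2-TZVP: this step's barrier moves by +5.6 kcal/mol between the two. Of its class 72 steps are computed alike: for them that move has a median of +6.3 kcal/mol, and eight of ten lie between +4.5 kcal/mol and +8.4 kcal/mol: this step lies inside that span. What carries over to a next step computed alike is the barrier at B3LYP-D3(BJ)/def2-SVP plus the class's median, with an allowance of 2.1 kcal/mol, as an estimate of the barrier at ωB97M-V/def2-TZVP: in the class itself that held for eight of ten or more of the steps. Taken as it is, this step's barrier at B3LYP-D3(BJ)/def2-SVP misses the one at ωB97M-V/def2-TZVP by 5.6 kcal/mol; the class's median added gives a sum of 87.7 kcal/mol, 0.7 kcal/mol away: within the allowance. This step belongs to the 72 steps counted.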